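Question: how high is the barrier of the step below, and which number does it take in each kind of energy and at each level of theory?

The groups can be read off the reaction as drawn, `C1CC1[N+:4](=[CH2:2])[O-:8].C[C:5](C)=[CH:7]C(=O)C(F)(F)F>>C[C:5]1(C)[CH2:2][N:4](C2CC2)[O:8][C@@H:7]1C(=O)C(F)(F)F`: N4 carries a cyclopropyl group beside the methylene carbon C2 and the oxygen O8, while C5 carries two methyl groups and C7 carries a hydrogen and the trifluoroacetyl group. As drawn, from left to right, this step is a 1,3-dipolar cycloaddition of a nitrone to an alkene. C2-C5 and O8-C7 are the new bonds, and C2-N4 and C5-C7 each drop to a single bond. The product `C[C:5]1(C)[CH2:2][N:4](C2CC2)[O:8][C@@H:7]1C(=O)C(F)(F)F` has a five-membered ring holding C2, C5, C7, O8 and N4.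

From these structures the forecaster reasoned that building a quaternary centre at C5 would cost energy at the saddle point. It expected the barrier to sit above that of a simple nitrone adding to a terminal alkene. It thought the trifluoromethyl ketone would help by lowering the empty orbital of the alkene. For the reaction energy, the forecaster reasoned that two pi bonds would be exchanged for two single bonds as a ring formed. It expected a downhill reaction, tempered by the quaternary centre and by the loss of conjugation between the alkene and the ketone.

Energies are given in electronic energy at ωB97M-V/def2-TZVP//B3LYP-D3(BJ)/def2-SVP in the gas phase and a barrier is counted from the separated molecules, unless something else is named. The calculation gives a barrier of 11.0 kcal/mol at ωB97M-V/def2-TZVP//B3LYP-D3(BJ)/def2-SVP in the gas phase, in electronic energy, above the separated molecules. The blind forecast of 14.0 kcal/mol for the barrier in electronic energy above the separated molecules at ωB97M-V/def2-TZVP//B3LYP-D3(BJ)/def2-SVP in the gas phase lies 3.0 kcal/mol over the calculated value.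

The kinds of energy come next. With zero-point energy, the saddle point stands at a barrier of 12.9 kcal/mol at ωB97M-V/def2-TZVP//B3LYP-D3(BJ)/def2-SVP in the gas phase, in electronic energy with zero-point energy, above the separated molecules. Enthalpy brings a barrier of 12.1 kcal/mol at ωB97M-V/def2-TZVP//B3LYP-D3(BJ)/def2-SVP in the gas phase, in enthalpy, above the separated molecules. The harmonic free energy brings a barrier of 27.1 kcal/mol at ωB97M-V/def2-TZVP//B3LYP-D3(BJ)/def2-SVP in the gas phase, in free energy (harmonic, 1 atm), above the separated molecules.

The treatment of low modes after Grimme gives each vibration an entropy between that of a harmonic oscillator and that of a free rotor, closer to the rotor the softer the vibration, and leaves zero-point energy and enthalpy harmonic. That treatment yields a barrier of 27.5 kcal/mol at ωB97M-V/def2-TZVP//B3LYP-D3(BJ)/def2-SVP in the gas phase, in free energy (low modes after Grimme, 1 atm), above the separated molecules. A change of standard state gives a barrier of 25.2 kcal/mol at ωB97M-V/def2-TZVP//B3LYP-D3(BJ)/def2-SVP in the gas phase, in free energy (harmonic, 1 M), above the separated molecules. With the low modes treated after Grimme, the same change gives a barrier of 25.6 kcal/mol at ωB97M-V/def2-TZVP//B3LYP-D3(BJ)/def2-SVP in the gas phase, in free energy (low modes after Grimme, 1 M), above the separated molecules.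

The same geometries can also be taken to other levels. The barrier in electronic energy above the separated molecules in the gas phase, always with the saddle point and the minima on both sides as optimised at B3LYP-D3(BJ)/def2-SVP, comes to 3.2 kcal/mol at B3LYP-D3(BJ)/def2-SVP, 5.5 kcal/mol at ωB97X-D/def2-SVP, 11.7 kcal/mol at ωB97X-D/def2-TZVP and 11.0 kcal/mol at ωB97M-V/def2-TZVP. Two of these can be stated as shifts. With B3LYP-D3(BJ)/def2-SVP as the reference, ωB97X-D/def2-SVP//B3LYP-D3(BJ)/def2-SVP gives a barrier, counted from the separated molecules, that is 2.3 kcal/mol higher, in electronic energy in the gas phase. Likewise, with B3LYP-D3(BJ)/def2-SVP as the reference, ωB97X-D/def2-TZVP//B3LYP-D3(BJ)/def2-SVP gives a barrier, counted from the separated molecules, that is 8.5 kcal/mol higher, in electronic energy in the gas phase.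

Where the step leads comes at the end. The step shows a reaction energy of -28.8 kcal/mol at ωB97M-V/def2-TZVP//B3LYP-D3(BJ)/def2-SVP in the gas phase, in electronic energy, between the separate, relaxed molecules of the two sides. Its path ends with a reaction energy of -18.6 kcal/mol at ωB97M-V/def2-TZVP//B3LYP-D3(BJ)/def2-SVP in the gas phase, in electronic energy, between the minima at the two ends of the path. The geometry's own level gives a reaction energy of -10.3 kcal/mol at B3LYP-D3(BJ)/def2-SVP in the gas phase, in electronic energy, between the minima at the two ends of the path. Concerning the reaction energy, the blind forecast of -28.0 kcal/mol for the reaction energy in electronic energy between the separate, relaxed molecules of the two sides at ωB97M-V/def2-TZVP//B3LYP-D3(BJ)/def2-SVP in the gas phase lies 0.8 kcal/mol over the calculated value and counts as a hit.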